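Start with what is drawn. The nitrone `c1ccc([N+:3](=[CH2:5])[O-:8])cc1` has a phenyl ring on N3, a formal positive charge on N3, a formal negative charge on O8, and C5 as a methylene end carrying hydrogens alone. The alkyne `Fc1ccccc1[C:9]#[CH:2]` has one hydrogen on the terminal carbon C2 and an ortho-fluorophenyl ring on C9. So each end of the nitrone, C5 or O8, can bond to either alkyne carbon.

That is the fork, and the path names say where the substituted carbon C9 ends up. The substituted carbon at carbon path is drawn `c1ccc([N+:3](=[CH2:5])[O-:8])cc1.Fc1ccccc1[C:9]#[CH:2]>>Fc1ccccc1[C:9]1=[CH:2][O:8][N:3](c2ccccc2)[CH2:5]1`. Here C5-C9 and O8-C2 form. The substituted carbon at oxygen path is drawn `c1ccc([N+:3](=[CH2:5])[O-:8])cc1.Fc1ccccc1[C:9]#[CH:2]>>Fc1ccccc1[C:9]1=[CH:2][CH2:5][N:3](c2ccccc2)[O:8]1`. Here C5-C2 and O8-C9 form. Two bonds form on each path, and in both products C5-N3 drops to a single bond. Each product is a five-membered ring of N3, O8, C5, C2 and C9, with C2 and C9 joined by a double bond. The rings differ in the neighbours of C9: it is bonded to C5 in one product and to O8 in the other.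

The forecaster mistook C5 for the nucleophilic end, which in a nitrone is the oxygen, and reasoned that C2 would be the most electrophilic alkyne carbon. It thought that joining these two carbons would also put the fluorophenyl ring beside the small O8. The forecaster argued that the substituted carbon at carbon path would push the two aryl rings toward one another and, on that mistaken view of the nitrone, would pair the weaker electronic partners. The forecaster expected that the substituted carbon at oxygen path would have the lower barrier.

Here the level is ωB97M-V/def2-TZVP//B3LYP-D3(BJ)/def2-SVP in the gas phase, energies are told in electronic energy and a barrier is measured from the separated molecules, save where something else is named. On the two barriers, the blind forecast that the substituted carbon at oxygen path would have the lower barrier does not hold: the barrier in electronic energy above the separated molecules at ωB97M-V/def2-TZVP//B3LYP-D3(BJ)/def2-SVP in the gas phase on the substituted carbon at oxygen path, 9.4 kcal/mol, and that on the substituted carbon at carbon path, 9.6 kcal/mol, are about the same.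

Now the saddle points, where on both paths the reacting atoms form a ring of five atoms. By bond order is meant the Wiberg bond order in the IAO basis, at B3LYP-D3(BJ)/def2-SVP. The optimised structure on the route joining C5 to C9 has C5-C9 at 2.26 Å and O8-C2 at 2.07 Å at the transition state of the substituted carbon at carbon path. C5-C9 has covered 30% of the way to its product bond order, and O8-C2 has covered 30% of the way to its product bond order. Turning to the route joining C5 to C2, the calculation finds C5-C2 at 2.13 Å and O8-C9 at 2.39 Å at the transition state of the substituted carbon at oxygen path. C5-C2 has covered 36% of the way to its product bond order, and O8-C9 has covered 18% of the way to its product bond order.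

For the gap itself, the barrier in electronic energy above the separated molecules at ωB97M-V/def2-TZVP//B3LYP-D3(BJ)/def2-SVP in the gas phase of the substituted carbon at carbon path and that of the substituted carbon at oxygen path lie 0.2 kcal/mol apart, which counts as about the same. The substituted carbon at oxygen path and the substituted carbon at carbon path lie too close to name a winner.

What sets the two saddle points apart? Position on the path comes up next: the transition state is early in both paths. Then the balance between the two new bonds: O8-C2 and C5-C9 are about equally far along at the transition state of the substituted carbon at carbon path. On the other route, at the transition state of the substituted carbon at oxygen path, C5-C2 is further along than O8-C9.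

On the product side, the reaction energy in electronic energy between the separate, relaxed molecules of the two sides at ωB97M-V/def2-TZVP//B3LYP-D3(BJ)/def2-SVP in the gas phase on the substituted carbon at oxygen path, -54.9 kcal/mol, and that on the substituted carbon at carbon path, -54.9 kcal/mol, are about the same. One check remains, the geometry's own level: the barrier in electronic energy above the separated molecules at B3LYP-D3(BJ)/def2-SVP in the gas phase on the substituted carbon at carbon path, 4.4 kcal/mol, is higher than that on the substituted carbon at oxygen path, 2.6 kcal/mol.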